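`O=[C:8]([N:2]=[N+:9]=[N-:5])[c:3]1ccccc1Cl`

Look at C8 in the reaction as drawn, `O=[C:8]([N:2]=[N+:9]=[N-:5])[c:3]1ccccc1Cl>>[N:5]#[N:9].O=[C:8]=[N:2][c:3]1ccccc1Cl`: you see one carbon that carries a carbonyl oxygen, the azide chain through N2 and a benzene ring through C3. As drawn, from left to right, this step is a Curtius rearrangement.

What else sits at the reacting atoms? A chlorine stands on the ring carbon next to C3, ortho to the carbonyl group, and the other four ring carbons carry hydrogen. N2 has two neighbours, C8 and N9, and bears no hydrogen. The chain runs from N2 through N9 to N5, with a formal plus charge on N9 and a formal minus charge on N5, and the acyl azide as a whole is neutral.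

Which bonds have to change? Look at the neighbours of N2 on each side of the arrow. Two bonds break: C3-C8, which joins the ring to the carbonyl carbon, and N2-N9, which joins the chain's inner nitrogen to the rest of the azide. One new bond forms, C3-N2. C8-N2 rises to a double bond, and N9-N5 rises to a triple bond.

And what comes out? One molecule goes in and two leave. N9 and N5 depart as dinitrogen, `N#N`, with no formal charge on either atom. The other product is the isocyanate `O=[C:8]=[N:2][c:3]1ccccc1Cl`: the chlorinated ring now bears nitrogen at C3, and C8 bears only N2 and its oxygen.

Electronic energies in the gas phase, barriers from the reactant at its lowest located minimum; both levels on geometries from B3LYP-D3(BJ)/def2-SVP. The barrier of this step: 36.3 kcal/mol at B3LYP-D3(BJ)/def2-SVP; 27.0 kcal/mol at ωB97M-V/def2-TZVP; the move, -9.3 kcal/mol. Of its class 203 steps are computed alike: for them that move has a median of -8.0 kcal/mol, and eight of ten lie between -9.1 kcal/mol and -7.2 kcal/mol: this step lies under the lower end of that span. In eight of ten or more of these steps the class's median, added to the barrier at B3LYP-D3(BJ)/def2-SVP, gave the barrier at ωB97M-V/def2-TZVP to within 1.1 kcal/mol: on a next step of the class computed alike allow for that much. For this step the sum is 28.3 kcal/mol and the barrier at ωB97M-V/def2-TZVP 27.0 kcal/mol: 1.3 kcal/mol apart, outside the allowance.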